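`O=c1o[cH:6][cH:1][cH:9][c:5]1Cl.c1coc([C:7]#[CH:3])c1`

How do the two new bonds close when this chlorinated ring meets this alkyne, and how high is the climb?

Let us begin with what sits on the reacting atoms. In the ring, C5 carries the chlorine and stands next to the carbonyl carbon. C6 carries a hydrogen and stands next to the ring oxygen. Between them lie C1 and C9, each with its own hydrogen. In the alkyne, C7 carries the furyl group and C3 carries a hydrogen. Here is the reaction as drawn: `O=c1o[cH:6][cH:1][cH:9][c:5]1Cl.c1coc([C:7]#[CH:3])c1>>O=C1O[C@@H:6]2[CH:1]=[CH:9][C@@:5]1(Cl)[C:7](c1ccco1)=[CH:3]2`.

As drawn, from left to right, this step is a Diels-Alder reaction of a 2-pyrone with an alkyne.

Two bonds form, C5-C7 and C6-C3. The drawn product has double bonds at C9-C1 and C7-C3, and C5 keeps its chlorine.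

Now take the view of a forecaster who saw the structures and none of the numbers. The forecaster reasoned that the carbonyl and the chlorine would make the ring electron-poor. It also reasoned that the furyl group would make C3 the more nucleophilic alkyne end, and that C6 would be the most electrophilic ring end. C6-C3 should therefore run ahead, since that pair would be electronically matched. C5-C7 should lag, since it would join the chlorine-bearing carbon to the carbon holding the furyl group. The forecaster reasoned that a rigid triple bond would react sluggishly and that the ring would have to give up some stabilisation. The transition state was expected to sit near the midpoint of the bond-forming process. The forecaster expected a single stage, with no flat region resembling an intermediate.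

Now we can turn to the calculation. The level is B3LYP-D3(BJ)/def2-SVP in the gas phase and the energies are given in electronic energy, unless something else is named; a barrier is counted from the complex of the two partners. The charges are IAO charges and the bond orders are of Wiberg's kind, in the IAO basis.

Where does the transition state lie? The transition state lies at 27% of the stretch of the path in which the bonds change. Now look at C5-C7 and C6-C3: at 27% of the stretch of the path in which the bonds change the electronic energy at B3LYP-D3(BJ)/def2-SVP in the gas phase is 21.6 kcal/mol above the complex of the two partners, with C5-C7 at 2.79 Å (bond order 0.13), C6-C3 at 1.95 Å (0.49).

How high is this saddle point? The calculation gives a barrier in electronic energy above the complex of the two partners at ωB97M-V/def2-TZVP//B3LYP-D3(BJ)/def2-SVP in the gas phase that comes to 27.4 kcal/mol. The path itself carries a barrier in electronic energy above the complex of the two partners at B3LYP-D3(BJ)/def2-SVP in the gas phase that comes to 21.6 kcal/mol. The blind forecast of 22.0 kcal/mol for the barrier in electronic energy above the complex of the two partners at B3LYP-D3(BJ)/def2-SVP in the gas phase lies 0.4 kcal/mol over the calculated value and counts as a hit.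

The blind forecast that the transition state would be central does not hold: the two forming bonds have made 31% of their change in bond order at the transition state, on average: by that measure (under 40% early, over 60% late) it is early; where it lies on the way, in per cent of the stretch, is another measure.

Do the two new bonds change together, or one after the other? The blind forecast that C6-C3 would change before C5-C7 along the path holds: along the path C5-C7 lags behind C6-C3. In figures, C6-C3 reaches half of its change at 27% of the stretch of the path in which the bonds change, and C5-C7 reaches half of its change at 68% of that stretch. Then the form of the path: the blind forecast that the path would run in one stage holds: along the path the bonds change in one stage.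

Further on, C5-C7 is the bond to watch: at 76% of the stretch of the path in which the bonds change the electronic energy at B3LYP-D3(BJ)/def2-SVP in the gas phase is 3.8 kcal/mol above the complex of the two partners, with C5-C7 at 2.06 Å (bond order 0.58), C6-C3 at 1.55 Å (0.94).

At 76% of that stretch the path is not yet at its end: the energy there lies 29.8 kcal/mol above the minimum at the product end of the path. For the whole step the calculation finds a reaction energy of -26.0 kcal/mol in electronic energy between the minima at the two ends of the path at B3LYP-D3(BJ)/def2-SVP in the gas phase.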